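All the forecaster saw were the structures, the bonds that change, the level and the medium. It saw no number from the calculation. The step on the table is `COC(=O)[C:6](C#N)=[N+:8]=[N-:1].c1csc([C:5]#[CH:9])c1>>COC(=O)[C@@:6]1(C#N)[N:8]=[N:1][CH:9]=[C:5]1c1cccs1`.

The step drawn here, read from left to right, is a 1,3-dipolar cycloaddition of a diazo compound to an alkyne. Partner A is `COC(=O)[C:6](C#N)=[N+:8]=[N-:1]`, which bears N1, C6 and N8, and partner B is `[CH:9]#[C:5]c1cccs1`, which bears C5 and C9.

Reading the drawing, C6 carries an ester group and a cyano group, and the thiophene ring stands on C5. C9 is the end carbon of the alkyne, with its hydrogen. Two bonds form, C6-C5 and N1-C9, so a ring of five atoms closes. In the product, N8 and N1 are joined by a double bond, and so are C9 and C5, while C6-N8 has dropped from a double to a single bond.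

The forecaster reasoned that the ester and cyano groups would drain electron density from C6 and leave the diazo partner electron-poor. It reasoned that the thiophene ring would push electron density into the alkyne. The forecaster judged that such a pair would be well matched, and that the loss of a straight alkyne would cost something. The forecaster judged the height of the barrier from that balance of gain and cost. For the new bonds, the forecaster reasoned that two carbons with good orbital overlap and delocalizing groups would make C6-C5 the shorter contact at the transition state, and that N1-C9 would be the longer one. The forecaster pictured bond formation as midway, and it concluded that the transition state would be central.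

Now to the calculation, where the path has a single stage. Its saddle point has a single imaginary frequency of 447i cm-1. The optimised structure there has a C6-C5 distance of 2.42 Å at the transition state.

The forecast of 2.25 Å for C6-C5 turned out 0.17 Å too short.

The other new bond stands at an N1-C9 distance of 2.00 Å.

The forecast of 2.50 Å for N1-C9 turned out 0.50 Å too long.

For scale, the ring has a C6-C5 distance of 1.52 Å at the product end of the path and an N1-C9 distance of 1.41 Å.

How far have the bonds come at the saddle point? Here bond orders are Wiberg bond orders in the IAO basis and charges are IAO charges, at B3LYP-D3(BJ)/def2-SVP. The structure carries a C6-C5 bond order of 0.22 at the transition state and an N1-C9 bond order of 0.42. Among the bonds already present in the two partners, it has a C6-N8 bond order of 1.17, a C5-C9 bond order of 2.38 and an N8-N1 bond order of 2.27. The two forming bonds have made 30% of their change in bond order on average.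

The blind forecast that the transition state would be central does not hold: the transition state is early.

That leaves the energies, and the level is PBE0-D3(BJ)/def2-TZVP//B3LYP-D3(BJ)/def2-SVP in the gas phase, the energies are given in electronic energy and a barrier is counted from the separated molecules, unless something else is named. Over the whole step the calculation places a reaction energy that comes to -46.3 kcal/mol in electronic energy between the separate, relaxed molecules of the two sides at PBE0-D3(BJ)/def2-TZVP//B3LYP-D3(BJ)/def2-SVP in the gas phase.

What does it take to reach the saddle point? Bending the two partners into shape comes first in the accounting, and the electronic distortion energy of partner B at B3LYP-D3(BJ)/def2-SVP in the gas phase, 10.9 kcal/mol, is smaller than that of partner A, 23.9 kcal/mol. The 23.9 kcal/mol of electronic energy to distort partner A, the 10.9 kcal/mol of electronic energy to distort partner B and the electronic interaction energy of -21.1 kcal/mol between them add up to the barrier of 13.7 kcal/mol in electronic energy above the separated molecules at B3LYP-D3(BJ)/def2-SVP in the gas phase.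

The barrier in electronic energy above the separated molecules in the gas phase, always with the saddle point and the minima on both sides as optimised at B3LYP-D3(BJ)/def2-SVP, comes to 13.7 kcal/mol at B3LYP-D3(BJ)/def2-SVP, 23.3 kcal/mol at B3LYP/6-31G(d), 19.6 kcal/mol at ωB97X-D/def2-SVP, 23.6 kcal/mol at ωB97X-D/def2-TZVP and 17.1 kcal/mol at PBE0-D3(BJ)/def2-TZVP.

The blind forecast of 16.0 kcal/mol for the barrier in electronic energy above the separated molecules at PBE0-D3(BJ)/def2-TZVP//B3LYP-D3(BJ)/def2-SVP in the gas phase turned out 1.1 kcal/mol too low, which counts as a hit.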